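Reacting atoms first. In `Cc1ccc[n:7]c1` N7 is the ring nitrogen, with a hydrogen-bearing carbon on each side of it. The ring has six atoms, five carbons and one nitrogen. The methyl group stands one carbon further round, meta to N7. In `COC(=O)[CH2:3][Cl:6]` C3 is a methylene carbon with two groups on it: Cl6 and the ester group, whose carbonyl carbon is bonded straight to C3. Both molecules on the left are neutral.

The whole step as drawn is `Cc1ccc[n:7]c1.COC(=O)[CH2:3][Cl:6]>>COC(=O)[CH2:3][n+:7]1cccc(C)c1.[Cl-:6]`. N7-C3 forms and C3-Cl6 breaks. The right side carries a positive charge on N7, beside a free chloride anion. The step drawn here, read from left to right, is a Menshutkin-type alkylation of an azine at nitrogen by an alkyl halide.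

What energies might the structures alone lead to? From the structures one would expect the carbonyl next to C3 to stabilise the saddle point and to bring the barrier below that of a simple alkyl chloride. The forecaster judged chloride a moderate leaving group. The forecaster thought the methyl group would raise the nucleophilicity of N7 slightly. The polar continuum should stabilise the charge-separated saddle point and the ionic products even more. The forecaster reasoned that the new nitrogen-carbon bond plus solvation of both ions would more than compensate for the lost carbon-chlorine bond, and that the separated ions should end up below the neutral reactants.

One saddle point can be quoted as several barriers, all of them correct, so I pin down the convention before any number. Barriers are counted from the separated molecules; unless something else is named they are given in electronic energy, in a conductor-like polarizable continuum model of acetonitrile, at ωB97M-V/def2-TZVP//B3LYP-D3(BJ)/ma-def2-SVP (with p functions on hydrogen); the geometries were optimised in that medium too. The calculation finds a barrier in electronic energy above the separated molecules at ωB97M-V/def2-TZVP//B3LYP-D3(BJ)/ma-def2-SVP (with p functions on hydrogen) in a conductor-like polarizable continuum model of acetonitrile that comes to 15.8 kcal/mol. The blind forecast of 22.0 kcal/mol for the barrier in electronic energy above the separated molecules at ωB97M-V/def2-TZVP//B3LYP-D3(BJ)/ma-def2-SVP (with p functions on hydrogen) in a conductor-like polarizable continuum model of acetonitrile was 6.2 kcal/mol too high.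

Now the level of theory, on unchanged structures. Keeping the structures of the saddle point and of the minima on both sides as B3LYP-D3(BJ)/ma-def2-SVP (with p functions on hydrogen) gave them, the barrier in electronic energy above the separated molecules in a conductor-like polarizable continuum model of acetonitrile is 7.7 kcal/mol at B3LYP-D3(BJ)/ma-def2-SVP (with p functions on hydrogen), 10.2 kcal/mol at B3LYP-D3(BJ)/def2-TZVP, 16.7 kcal/mol at M06-2X/def2-TZVP, 13.4 kcal/mol at PBE0-D3(BJ)/def2-TZVP and 15.8 kcal/mol at ωB97M-V/def2-TZVP.

Last among the barrier questions comes the medium. Going from the gas phase to a conductor-like polarizable continuum model of dichloromethane at B3LYP-D3(BJ)/ma-def2-SVP (with p functions on hydrogen), both on the geometries optimised in a conductor-like polarizable continuum model of acetonitrile, in electronic energy, lowers the barrier, counted from the separated molecules, by 4.9 kcal/mol. A second continuum gives the companion figure: going from the gas phase to a conductor-like polarizable continuum model of acetonitrile at B3LYP-D3(BJ)/ma-def2-SVP (with p functions on hydrogen), both on the geometries optimised in a conductor-like polarizable continuum model of acetonitrile, in electronic energy, lowers the barrier, counted from the separated molecules, by 5.5 kcal/mol. The third one completes the set: going from the gas phase to a conductor-like polarizable continuum model of water at B3LYP-D3(BJ)/ma-def2-SVP (with p functions on hydrogen), both on the geometries optimised in a conductor-like polarizable continuum model of acetonitrile, in electronic energy, lowers the barrier, counted from the separated molecules, by 5.6 kcal/mol.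

Then where the step leads. The path has a reaction energy of -24.9 kcal/mol in electronic energy between the minima at the two ends of the path at B3LYP-D3(BJ)/ma-def2-SVP (with p functions on hydrogen) in a conductor-like polarizable continuum model of acetonitrile. The path also has a reaction energy of -16.9 kcal/mol in electronic energy between the minima at the two ends of the path at ωB97M-V/def2-TZVP//B3LYP-D3(BJ)/ma-def2-SVP (with p functions on hydrogen) in a conductor-like polarizable continuum model of acetonitrile. The two sides have a reaction energy of -12.6 kcal/mol in electronic energy between the separate, relaxed molecules of the two sides at ωB97M-V/def2-TZVP//B3LYP-D3(BJ)/ma-def2-SVP (with p functions on hydrogen) in a conductor-like polarizable continuum model of acetonitrile. The blind forecast of -7.0 kcal/mol for the reaction energy in electronic energy between the separate, relaxed molecules of the two sides at ωB97M-V/def2-TZVP//B3LYP-D3(BJ)/ma-def2-SVP (with p functions on hydrogen) in a conductor-like polarizable continuum model of acetonitrile was 5.6 kcal/mol too high.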